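Student: What happens in this step, `CO[C:7](C(=[OH+])[C:4](C)=[CH2:1])=[CH2:8]>>CO[C:7]1=C(O)[C+:4](C)[CH2:1][CH2:8]1`, and how high is its barrier?

Tutor: Read the groups off the reactant, `[CH2:1]=[C:4](C)C(=[OH+])[C:7](=[CH2:8])OC`. C7 carries a methoxy group through its oxygen, and C4 carries a methyl group. C1 and C8 are terminal methylene carbons: C1 is double-bonded to C4, and C8 is double-bonded to C7. Both C4 and C7 are bonded to one and the same unlabelled carbon, the middle carbon of the chain. That carbon bears an oxygen joined by a double bond, and this oxygen carries a hydrogen and the positive charge as drawn. The molecule is therefore an open chain of five carbons, C1, C4, the middle carbon, C7 and C8, with a protonated carbonyl group at its centre and a carbon-carbon double bond on each side of it.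

As drawn, from left to right, this step is a Nazarov cyclisation.

Now the changes. C1 and C8 stand at the two ends of the chain, and C1-C8 is the one new bond. C1-C4 drops to a single bond, and C7-C8 drops to a single bond. The product, `CO[C:7]1=C(O)[C+:4](C)[CH2:1][CH2:8]1`, has a five-membered ring of C1, C4, the middle carbon, C7 and C8. The new double bond in that ring joins C7, still bearing its methoxy group, to the middle carbon, which now bears a hydroxyl group. C4 keeps its methyl group and now bears the positive charge as drawn.

Geometries from B3LYP-D3(BJ)/def2-SVP; on them electronic energies in the gas phase, barriers from the reactant at its lowest located minimum. The barrier of this step: 14.3 kcal/mol at M06-2X/def2-TZVP; 13.6 kcal/mol at ωB97M-V/def2-TZVP; the move, -0.7 kcal/mol. The class's own record, 130 steps computed alike: a median move of -0.7 kcal/mol, eight of ten from -1.4 kcal/mol to -0.2 kcal/mol: this step lies inside that span. The barrier at M06-2X/def2-TZVP with the class's median added came within 0.7 kcal/mol of the barrier at ωB97M-V/def2-TZVP in eight of ten or more of these steps: allow for as much on a next step of the class. On this step itself 14.3 kcal/mol with the median added gives 13.6 kcal/mol, 0.0 kcal/mol from the 13.6 kcal/mol at ωB97M-V/def2-TZVP: within that allowance; without the median added the miss is 0.7 kcal/mol; this step is one of the 130 steps counted.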